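The problem is the ring opening `CN1C[C@H:1]([CH3:5])[C:4]1=O>>CN(C[CH:1]=[CH2:5])[CH:4]=O`, in which the reactant `C[C@H]1CN(C)C1=O` gives the single product `C=CCN(C)C=O`. How high is the barrier of this step, and what is its reaction energy? The convention is this: barriers are counted from the reactant as the data set optimised it; unless something else is named they are given in electronic energy, in the gas phase, at B97-D3/def2-mSVP. The energies at B97-D3/def2-mSVP are those of the data set of Grambow, Pattanaik and Green; the set checked that the motion of the imaginary mode fits the bonds that change and reports no path followed down from the saddle point; bond orders, charges and any energy named at B3LYP-D3(BJ)/def2-SVP are ours, on the data set's geometries.

The solution begins with the drawn structures. The reactant is a ring of four atoms that holds the nitrogen, a methylene group, C1 and the carbonyl carbon C4. C1 bears a methyl group whose carbon is C5, and H5 is one of the hydrogens on C5. In the product the ring is gone. The nitrogen carries an open chain with a terminal alkene and a carbonyl group whose carbon now holds a hydrogen. Three bonds are therefore drawn differently on the two sides. C1-C4 breaks. C5-H5 breaks. C4-H5 forms. In addition C5-C1 rises to a double bond. The four reacting atoms C4, C1, C5 and H5 form a ring of four atoms at the transition state, so the hydrogen has to bridge two carbons that share the neighbour C1.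

What would one guess for the height of the barrier from the structures alone? The forecaster reasoned that a hydrogen shift through four centres should be demanding, since the overlap in so small a ring of reacting atoms was thought to be poor. The forecaster argued that opening the small lactam ring should stabilise the transition state against the reactant. It reasoned that the carbonyl carbon should take up the hydrogen readily, and that the emerging amide group could spread the charge. The forecaster concluded that the barrier should stay below what the same shift in an open chain would need. The calculation gives a barrier of 92.4 kcal/mol in electronic energy at B97-D3/def2-mSVP in the gas phase (above the reactant as the data set optimised it). On the height of the barrier, the blind forecast of 57.0 kcal/mol for the barrier in electronic energy at B97-D3/def2-mSVP in the gas phase (above the reactant as the data set optimised it) came out 35.4 kcal/mol too low.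

The next question is where H5 stands at the saddle point. The forecaster pictured the hydrogen roughly between the two carbons, and it expected the hydrogen to be closer to C5 than to C4. The forecaster expected the ring bond to be stretched as well. In the calculated geometry C5-H5 at the transition state, 1.48 Å, is longer than C4-H5, 1.35 Å. The guess that the hydrogen would be closer to C5 than to C4 did not hold. On the forming bond, the blind forecast of 1.45 Å for C4-H5 at the transition state came out 0.10 Å too long, which counts as a hit. On the breaking bond to hydrogen, the forecast of 1.35 Å for C5-H5 came out 0.13 Å too short, which counts as a hit. The ring bond shows a C1-C4 distance of 1.56 Å in the reactant as the data set optimised it, and the saddle point shows a C1-C4 distance of 2.00 Å at the transition state.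

How far has each bond changed at the saddle point? For this question charges are IAO charges and bond orders are Wiberg bond orders in the IAO basis, at B3LYP-D3(BJ)/def2-SVP on the data set's geometries. On the two bonds at C4: C4-H5 has made 53% of its change in bond order at the transition state, and C1-C4 has made 53% of its change in bond order. For the bond from the methyl carbon, C5-H5 has made 62% of its change in bond order. The emerging alkene bond has a C5-C1 bond order of 1.25. As to the position of the saddle point between the two sides, this is a central transition state.

What remains is the energy of the product side. The calculation gives a reaction energy of 9.4 kcal/mol in electronic energy at B97-D3/def2-mSVP in the gas phase (between the two sides as the data set optimised them). For the back reaction, in which the ring closes again, it gives an 83.0 kcal/mol reverse barrier in electronic energy at B97-D3/def2-mSVP in the gas phase (above the product as the data set optimised it).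

In short: a barrier of 92.4 kcal/mol in electronic energy at B97-D3/def2-mSVP in the gas phase (above the reactant as the data set optimised it); a reaction energy of 9.4 kcal/mol in electronic energy at B97-D3/def2-mSVP in the gas phase (between the two sides as the data set optimised them).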